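`Cl[C:6](=[CH2:8])[CH:2]=[O:7].C1C[CH:1]=[CH:4]O1`

Chlorine sits on C6 of `Cl[C:6](=[CH2:8])[CH:2]=[O:7]`, the carbon between the methylene end C8 and the aldehyde carbon C2, and C2 carries the oxygen O7. The other molecule, `C1C[CH:1]=[CH:4]O1`, is a five-membered ring with one oxygen. That oxygen is bonded to C4, while C1, the other carbon of the ring double bond, is bonded to a ring methylene group.

Which atoms can link the two molecules? Read as a chain, O7, C2, C6 and C8 carry a double bond at each end, C8 to C6 and C2 to O7. The ring offers the two carbons C4 and C1. The product `Cl[C:6]1=[CH:2][O:7][C@@H:1]2CCO[C@@H:4]2[CH2:8]1` shows which end meets which: two bonds form, C8-C4 and O7-C1.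

What becomes of the double bonds? Three are drawn on the left and one on the right. C8-C6, C2-O7 and C4-C1 each drop to a single bond, and C6-C2 rises to a double bond.

What ring does the product hold? The new ring runs from C6 to C2, O7, C1, C4, C8 and back to C6, six atoms as drawn. It shares C4-C1 with the five-membered ring. C1 now carries O7 and C4 carries the old ring oxygen, so each of these two ring-fusion carbons bears one oxygen, one hydrogen and a stereocentre mark as drawn.

What shape does the saddle point take? At the transition state the reacting atoms C1, C2, C4, C6, O7 and C8 form a ring of six atoms, and the shape is exo.

How high is the barrier of this step?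

Each number in a solvent rests on single points at the gas-phase geometries, in electronic energy at B3LYP-D3(BJ)/def2-SVP, and is set against the gas phase; the barrier is counted from the complex of the two partners; up to 0.5 kcal/mol counts as about the same. The calculation finds a barrier of 25.5 kcal/mol in the gas phase. The conductor-like model lowers the barrier by 1.1 kcal/mol in acetonitrile and lowers it by 0.6 kcal/mol in toluene. SMD lowers the barrier by 1.4 kcal/mol in acetonitrile and lowers it by 0.7 kcal/mol in toluene. The conductor-like model and SMD lie within 0.5 kcal/mol of each other in the barrier, for each solvent. Through all of this step the chlorine stays bonded to C6.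

The charges are IAO charges. The labelled atoms are C1 and C4 of the five-membered ring and O7, C2, C6 and C8 of the chlorinated aldehyde; at them C8-C4 and O7-C1 form, C6-C2 rises to a double bond, and C8-C6, C2-O7 and C4-C1 each drop to a single bond. The labelled atoms bear 0.24 e less charge, whatever its sign, at the transition state than at the reactant end of the path. Take 100 steps computed alike whose labelled atoms bear over 0.10 e less charge, signs aside, at the transition state: acetonitrile in the conductor-like model lowers the barrier in 31 of them, leaves it about the same in 37 and raises it in 32; this step is among the 31 with the lower barrier; in SMD acetonitrile lowers this step's barrier.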